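Start at the reactant end of the path and trust only the drawing. Two molecules stand there, `O=C=C(F)F` and `CC#CBr`, and the step as a whole is drawn as `O=[C:6]=[C:3](F)F.C[C:7]#[C:4]Br>>C[C:7]1=[C:4](Br)[C:3](F)(F)[C:6]1=O`.

Check the atoms one by one. On one side C3 carries two fluorine atoms and a double bond to C6, and C6 carries a double bond to the oxygen. On the other side a triple bond joins C7, which bears a methyl group, to C4, which bears the bromine.

As drawn, from left to right, this step is a [2+2] cycloaddition of a ketene with an alkyne to a cyclobutenone.

Now compare the two sides of the arrow atom by atom. The new bond C3-C4 forms, and the new bond C6-C7 forms. C3-C6 drops to a single bond. C7-C4 is drawn as a double bond on the right of the arrow, with the methyl group still on C7 and the bromine still on C4. The molecule on the right holds a ring of four atoms. C3, C4, C7 and C6 make it up, and the oxygen stays on C6.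

All of that is bookkeeping. The drawing shows which bonds differ and stops there; place, height and sequence are still open, and each has to be put to the calculation.

Here the level is B3LYP-D3(BJ)/def2-SVP in the gas phase, energies are told in electronic energy and a barrier is measured from the complex of the two partners, save where something else is named. The bond orders are of Wiberg's kind, in the IAO basis.

Where does the transition state lie? The transition state lies at 15% of the stretch of the path in which the bonds change. How far have the two forming bonds come there? At the transition state the two forming bonds stand, on average, at 22% of their change in bond order; under 40% counts as early and over 60% as late, so it is early; the per cent of the stretch measures something else, the place on the way. Which of C3-C4 and C6-C7 has come further at that place? C6-C7 is further along than C3-C4 at the transition state.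

How high does that place stand? The calculation gives a barrier that comes to 8.3 kcal/mol in electronic energy above the complex of the two partners at B3LYP-D3(BJ)/def2-SVP in the gas phase. Beside it stands a barrier that comes to 11.5 kcal/mol in electronic energy above the complex of the two partners at ωB97M-V/def2-TZVP//B3LYP-D3(BJ)/def2-SVP in the gas phase.

Do C3-C4 and C6-C7 change together or one after the other? Along the path C3-C4 lags behind C6-C7.

Past the transition state, what do C3-C4 and C6-C7 look like? The point at 49% of the stretch of the path in which the bonds change has an electronic energy at B3LYP-D3(BJ)/def2-SVP in the gas phase of 1.5 kcal/mol below the complex of the two partners, with 2.39 Å for C3-C4 (bond order 0.37), 1.55 Å for C6-C7 (0.82).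

And how short is C3-C4 towards the far end of the stretch? The point at 98% of that stretch has an energy of -43.2 kcal/mol, with 1.67 Å for C3-C4 (bond order 0.87), 1.48 Å for C6-C7 (0.98).

The point at 98% of that stretch is not the path's end: its energy stands 30.8 kcal/mol above the minimum at the product end of the path. The whole step carries a -74.0 kcal/mol reaction energy in electronic energy between the minima at the two ends of the path at B3LYP-D3(BJ)/def2-SVP in the gas phase.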